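The question is which bonds change in this step, between which labelled atoms, and what barrier the step has. In `COC(OC)[C:3]1([C:8](=O)[N:9]=[N+:7]=[N-:2])CC1>>COC(OC)[C:3]1([N:9]=[C:8]=O)CC1.[N:7]#[N:2]`, the carbon C3 stands in a cyclopropane ring and bears no hydrogen: two ring methylene groups, a dimethoxymethyl group and the carbonyl carbon C8 are its four neighbours. The step drawn here, read from left to right, is a Curtius rearrangement.

The reactant `COC(OC)[C:3]1([C:8](=O)[N:9]=[N+:7]=[N-:2])CC1` is an acyl azide. C8 carries the carbonyl oxygen and N9, and N9 starts a chain of three nitrogens, N9, N7 and N2, drawn with a positive formal charge on N7 and a negative one on N2. The dimethoxymethyl group stands on C3, right beside the bonds that change, and none of its own bonds is among them. The same goes for the two methylene groups of the ring.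

Five bonds change between the drawn structures. The C3-C8 bond breaks and the C3-N9 bond forms, so C3 exchanges a carbon neighbour for a nitrogen neighbour. The N9-N7 bond breaks, which leaves N7 and N2 bonded only to each other. C8-N9 rises to a double bond, and N7-N2 rises to a triple bond.

The new molecule `COC(OC)[C:3]1([N:9]=[C:8]=O)CC1` is an isocyanate whose nitrogen N9 stands on the cyclopropane carbon C3, and C8 now bears only N9 and its oxygen. The second product, `[N:7]#[N:2]`, is dinitrogen, made up of N7 and N2, and it carries no formal charge.

Counted from the reactant at its lowest located minimum: electronic energies, gas phase, geometries from B3LYP-D3(BJ)/def2-SVP throughout. At M06-2X/def2-TZVP this step's barrier is 34.2 kcal/mol, at ωB97M-V/def2-TZVP 30.1 kcal/mol: a move by -4.1 kcal/mol. The 203 steps of its class computed alike show -3.8 kcal/mol in the median for that change, eight of ten between -4.3 kcal/mol and -3.4 kcal/mol: this step lies inside that span. Add the class's median to a barrier at M06-2X/def2-TZVP: in eight of ten or more of these steps the sum lay within 0.5 kcal/mol of the barrier at ωB97M-V/def2-TZVP; on a next step of the class allow for as much. For this step too the sum came within the allowance: 30.4 kcal/mol, 0.3 kcal/mol from its barrier at ωB97M-V/def2-TZVP.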